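What changes in this reaction, and what has to be known before a barrier can be named for it? The reactant is `C=[CH:8][N+:3](C)(C#N)[O-:4]`. N3 carries a formal positive charge and four substituents: a methyl group, a cyano group, the oxide oxygen O4 with its formal negative charge, and the vinyl carbon C8. The product is `C=[CH:8][O:4][N:3](C)C#N`. There the formal charges are gone, and C8 is attached to O4. Two bonds do the work: C8-O4 forms, and N3-C8 breaks. The bond between N3 and O4 stays in both drawings, so the three reacting atoms N3, O4 and C8 close a ring of three atoms at the transition state. The vinyl carbon moves from nitrogen to the neighbouring oxygen.

Which other reactions change the same two bonds, and what exactly makes them a group?

The members of the class share this much: C8-O4 forms, and N3-C8 breaks, from one reactant molecule, in the RGD1 data set, computed anew at B3LYP-D3(BJ)/def2-SVP. Nothing else is shared by rule. The numbers of the class are counted over the 47 reactions of this class from the RGD1 data set that we have computed anew, each with a path of our own that joins its two ends.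

A number from such a group means nothing until its convention is fixed. Throughout, energies are given in electronic energy at ωB97M-V/def2-TZVP//B3LYP-D3(BJ)/def2-SVP in the gas phase, unless something else is named, and a barrier is counted from the minimum at the reactant end of the path. How high do the barriers of the group lie? The collected calculations give a median barrier of the class of 27.2 kcal/mol in electronic energy above the minimum at the reactant end of the path. How wide is the spread upward? The upper end is marked by a 90th-percentile barrier of the class of 35.3 kcal/mol. On the reaction energies, the same count yields a median reaction energy of the class of -24.0 kcal/mol in electronic energy.

What does the card say about the present case when this case is kept out of the count? Here the class card's estimate of 27.2 kcal/mol for the barrier in electronic energy above the minimum at the reactant end of the path at ωB97M-V/def2-TZVP//B3LYP-D3(BJ)/def2-SVP in the gas phase, made without this reaction, came out exactly right. One result says nothing about how far the method can be trusted. What is its record over the group? The test of leaving members out returns a mean absolute error of 8.0 kcal/mol for the card's own estimate of the barrier in electronic energy (the median of the other members), each member left out in turn. How often does it land close? In that same test, for 15% of the members the left-out estimate lies within two kcal/mol of the calculated barrier.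

Now the case itself. For the shift of C8 from N3 to O4 the computed path has a barrier of 27.2 kcal/mol in electronic energy above the minimum at the reactant end of the path at ωB97M-V/def2-TZVP//B3LYP-D3(BJ)/def2-SVP in the gas phase. And the energy between the two ends? The path ends with a reaction energy of -34.2 kcal/mol in electronic energy between the minima at the two ends of the path at ωB97M-V/def2-TZVP//B3LYP-D3(BJ)/def2-SVP in the gas phase. Where along the path does the saddle point stand? According to the calculation, the transition state is early.

The last question concerns the geometry of the ring of three atoms. What do the saddle points of the group look like? Their statistics show a median C8-O4 length of 1.71 Å at the transition states of the class and a median N3-C8 length of 1.59 Å. How well do such medians carry over to this reaction? For the bond to oxygen, the class card's estimate of 1.71 Å for C8-O4 at the transition state, made without this reaction, came out 0.03 Å too short. For the bond to nitrogen, the class card's estimate of 1.59 Å for N3-C8 at the transition state, made without this reaction, came out 0.01 Å too short. The optimised saddle point of this reaction has 1.74 Å for C8-O4 and 1.60 Å for N3-C8 at the transition state.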